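The 2-methoxyphenyl member: `N#CC[N:3]=[N+:7]=[N-:1].COc1ccccc1C[C:2]#[CH:8]>>COc1ccccc1C[c:2]1[n:1][n:7][n:3](CC#N)[cH:8]1`

The ethoxycarbonyl member: `N#CC[N:3]=[N+:7]=[N-:1].CCOC(=O)C[C:2]#[CH:8]>>CCOC(=O)C[c:2]1[n:1][n:7][n:3](CC#N)[cH:8]1`

Taken from left to right as drawn, each of the two reactions is a 1,3-dipolar cycloaddition of an azide to an alkyne.

Both reactions start from the same azide, a chain of the three nitrogen atoms N3, N7 and N1, in which N3 is bound to the methylene carbon of a cyanomethyl group. Its partner on the left-hand side of each reaction is a terminal alkyne, with a triple bond between C8, which carries hydrogen, and C2, which carries a methylene carbon. The right-hand side of each reaction is one molecule, built around a five-membered triazole ring of three nitrogen atoms and two carbon atoms. Two bonds stand there that the left-hand side lacks: N3-C8 and N1-C2. They close the ring, in which C2 is bound to C8 and N7 lies between N1 and N3. No bond between the labelled atoms is gone, and C8-C2 is drawn as a ring bond on the right-hand side. The one group that is changed hangs on the methylene carbon attached to C2. In the 2-methoxyphenyl member it is a benzene ring with a methoxy group on the ring carbon next to the point of attachment. In the ethoxycarbonyl member it is an ethyl ester, bound through its carbonyl carbon. On each side of both reactions, that methylene carbon stands between the changed group and C2, on the alkyne at the left and on the ring at the right.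

Only the level changes; the reaction energies stay electronic and in the gas phase; a difference of 1.0 kcal/mol or less is too close to call; above that, the lower reaction energy is the more negative or less positive one; right-hand side less left-hand side, taken between the separate, relaxed molecules of the two sides: that is either member's reaction energy; the four numbers rest on the structures optimised at B3LYP-D3(BJ)/def2-SVP. The 2-methoxyphenyl member's reaction energy at B3LYP/def2-SVP amounts to -70.4 kcal/mol, the ethoxycarbonyl member's to -72.0 kcal/mol, so that the ethoxycarbonyl member lies 1.6 kcal/mol lower. The 2-methoxyphenyl member has a reaction energy of -76.7 kcal/mol at B3LYP-D3(BJ)/def2-SVP, the ethoxycarbonyl member one of -77.5 kcal/mol, 0.8 kcal/mol from each other: no lower member is named. Run the ethoxycarbonyl member's reaction forwards and the 2-methoxyphenyl member's backwards, on paper: the energy of that exchange is the ethoxycarbonyl member's reaction energy less the 2-methoxyphenyl member's. Between B3LYP/def2-SVP and B3LYP-D3(BJ)/def2-SVP the shifts in reaction energy are -6.3 kcal/mol for the 2-methoxyphenyl member, -5.5 kcal/mol for the ethoxycarbonyl member; that takes the difference from -1.6 kcal/mol to -0.8 kcal/mol: a change of 0.8 kcal/mol. For 697 counted pairs from 504 reactions of the class, the median sizes are 6.4 kcal/mol for the shift of a reaction energy and 0.5 kcal/mol for the change of a difference; in eight pairs out of ten the change stays at 1.0 kcal/mol or less; a lower member is named at B3LYP/def2-SVP in 446 pairs; at B3LYP-D3(BJ)/def2-SVP that member stays lower in 388, gives way in 4, and the call is too close in 54; the pairs counted for the class include this pair. For one more pair from the class, no correction is applied: the difference at B3LYP/def2-SVP is taken over at B3LYP-D3(BJ)/def2-SVP, and eight times out of ten that misses by 1.0 kcal/mol or less; the ranking is kept in 388 of 446 ranked pairs; for a single reaction energy the median shift is 6.4 kcal/mol: at least twice a difference's 0.5 kcal/mol; what is measured is the change of level, not the error of either level. In this pair the difference changes by 0.8 kcal/mol, within the rule's 1.0 kcal/mol; at B3LYP/def2-SVP the lower reaction energy belongs to the ethoxycarbonyl member; at B3LYP-D3(BJ)/def2-SVP the call is too close.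

How often such an estimate holds was counted on some computed cases of the class; for further cases it may hold less often.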